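`C/[CH:4]=[CH:6]/[CH2:1]C.[NH:3]=[CH2:8]`

C4-C8 forms, N3-H1 forms and C1-H1 breaks, and you read all three off this reaction: `C/[CH:4]=[CH:6]/[CH2:1]C.[NH:3]=[CH2:8]>>C[CH:4]([CH2:8][NH2:3])/[CH:6]=[CH:1]\C`. What is called its class here: steps of two public data sets, computed anew, whose bonds form, break and change in order between the same elements and in the same pattern as this one's.

What are the two molecules? The one on the left is a pentene: a chain of five carbons with its double bond between C4 and C6, drawn trans. C4 carries a methyl group and one hydrogen, and C6 carries one hydrogen. C1, the neighbour of C6, is a methylene carbon that carries a methyl group, H1 and one other hydrogen. The partner is methanimine: C8 carries two hydrogens, N3 carries one hydrogen, and a double bond joins the two atoms.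

Which bonds form? C4-C8 forms, a new carbon-carbon bond that joins the two molecules, and N3-H1 forms as well. And which bond breaks? C1-H1 breaks, so H1 leaves carbon and ends up on nitrogen. Three bonds change order too: C4-C6 drops to a single bond, C6-C1 rises to a double bond, and C8-N3 drops to a single bond. How many atoms take part? At the transition state the reacting atoms C4, C6, C1, H1, N3 and C8 form a ring of six atoms.

What do you have in the product? You have one open chain that ends in a primary amine. C4 now bears the methyl group, one hydrogen and the methylene carbon C8, N3 bears two hydrogens, the former H1 among them, and the new double bond between C6 and C1 is drawn cis.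

Electronic energies in the gas phase, barriers from the separated molecules; both levels on geometries from B3LYP-D3(BJ)/def2-SVP. From M06-2X/def2-TZVP to ωB97M-V/def2-TZVP this step's barrier goes from 30.0 kcal/mol to 32.0 kcal/mol: by +2.0 kcal/mol. For that change the class's median is +1.4 kcal/mol over 52 steps computed alike; eight of ten lie between +0.3 kcal/mol and +2.1 kcal/mol; this step lies inside that span. Add the class's median to a barrier at M06-2X/def2-TZVP: in eight of ten or more of these steps the sum lay within 1.1 kcal/mol of the barrier at ωB97M-V/def2-TZVP; on a next step of the class allow for as much. For this step the sum is 31.4 kcal/mol and the barrier at ωB97M-V/def2-TZVP 32.0 kcal/mol: 0.6 kcal/mol apart, within the allowance; taken as it is, the barrier at M06-2X/def2-TZVP misses that at ωB97M-V/def2-TZVP by 2.0 kcal/mol; this step is one of the 52 steps counted.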